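Look at the drawn reactant with me, `C[CH:5](CN[CH:3]=[O:8])[NH2:9]`. C5 is a saturated carbon that carries a methyl group, the amino nitrogen N9 and a methylene group. That methylene leads to an amide nitrogen, and the amide nitrogen holds the formyl carbon C3 with its doubly bonded oxygen O8. Now the product, `C[CH:5]1CN[CH:3]([NH2:9])[O:8]1`. What has to happen? C3-N9 forms, C5-O8 forms and C5-N9 breaks, while C3-O8 drops to a single bond. The product has a five-membered ring as drawn. The amino group has moved from one carbon to the other, and the oxygen has taken its old place.

What would you expect from the drawings alone? A forecaster who saw only the structures reasoned that the lone pair on N9 should attack C3 well ahead of the other changes, since it judged C3 to be the only truly electrophilic site. The forecaster argued that this addition would push electron density onto O8, and that only then could O8 displace N9 from C5. It reasoned that losing a neutral amine from carbon with no proton to assist should be the costly part. The forecaster concluded that the transition state should come late, with the substitution at C5 still going on. It also pictured a path that would run in two stages, amine addition and then substitution. For the barrier it expected a very high value, given three bond changes and neither solvent nor catalyst.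

Now we walk the computed path, and two conventions come with us. On the bonds, by bond order is meant the Wiberg bond order in the IAO basis. On the energies, barriers are counted from the minimum at the reactant end of the path; unless something else is named they are given in electronic energy, in the gas phase, at B3LYP-D3(BJ)/def2-SVP.

Where do the three bonds around N9 and C5 stand in the middle of the stretch? Keep your eye on N9, which sits between its old carbon and its new one: 51% into the stretch of the path in which the bonds change, the electronic energy at B3LYP-D3(BJ)/def2-SVP in the gas phase stands at 75.1 kcal/mol above the minimum at the reactant end of the path; C3-N9 is 1.52 Å long (bond order 0.80), C5-O8 is 2.51 Å long (0.08), C5-N9 is 1.99 Å long (0.64).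

Where is the top? The transition state comes at 64% of the stretch of the path in which the bonds change. The reacting atoms form a ring of four atoms there, C3, O8, C5 and N9. The climb comes out as an 85.3 kcal/mol barrier in electronic energy above the minimum at the reactant end of the path at B3LYP-D3(BJ)/def2-SVP in the gas phase. A second functional on the same geometry yields an 86.4 kcal/mol barrier in electronic energy above the minimum at the reactant end of the path at ωB97M-V/def2-TZVP//B3LYP-D3(BJ)/def2-SVP in the gas phase. On the height, then, the blind forecast of 60.0 kcal/mol for the barrier in electronic energy above the minimum at the reactant end of the path at B3LYP-D3(BJ)/def2-SVP in the gas phase came out 25.3 kcal/mol too low.

How do the bonds compare at the saddle point? C3-N9 is further along than C5-O8 at the transition state, and C5-N9 is further along than C5-O8 at the transition state. Regarding the position of the saddle point, the blind forecast that the transition state would be late holds: judged by how far the bond changes have come, the transition state is late.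

What about the sequence over the whole path? The forecast that C3-N9 would change before C5-O8 along the path holds: along the path C3-N9 changes before C5-O8. The breaking bond has its own place in that sequence: along the path C5-N9 lags behind C3-N9, and along the path C5-N9 changes before C5-O8.

Does the path pause anywhere between these events? The blind forecast that the path would run in two stages does not hold: the path has a single stage.

Finally, go to the product end of the stretch and look at O8 and C5, the pair that closes the ring: 99% into the stretch of the path in which the bonds change, the electronic energy at B3LYP-D3(BJ)/def2-SVP in the gas phase stands at 48.4 kcal/mol above the minimum at the reactant end of the path; C3-N9 is 1.45 Å long (bond order 0.99), C5-O8 is 1.78 Å long (0.81), C5-N9 is 2.59 Å long (0.02).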